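We start with the drawing: `CCC/[C:2](C)=[S+:6]/[O-:9].COC(=O)[CH:3]=[CH2:4]>>CCC[C@@:2]1(C)[S:6][O:9][CH2:4][C@H:3]1C(=O)OC`. C2 bears a propyl group and a methyl group and is double-bonded to S6. S6 carries the formal positive charge and O9 the formal negative one. On the other partner, C3 bears the ester group and C4 is a methylene end. Two bonds form, C2-C3 and O9-C4. C3-C4 drops to a single bond, and so does C2-S6. A ring of five atoms closes: C2, C3, C4, O9 and S6.

The step drawn here, read from left to right, is a 1,3-dipolar cycloaddition of a sulfine (a thiocarbonyl oxide) to an alkene.

What would the structures alone lead us to expect? The forecaster reasoned that a ketone-derived sulfine should be a reasonably reactive dipole and that the alkene should be activated. It thought the alkyl groups on C2 and the ester on C3 would add a penalty to the barrier. For the reaction energy, the forecaster reasoned that two new sigma bonds would be paid for with a carbon-carbon pi bond and a weak carbon-sulfur pi component. It expected the weak sulfur-oxygen single bond in the ring to keep the gain in check. The forecaster concluded that the step should be clearly downhill.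

Now we need numbers, so we fix our terms: the level is ωB97M-V/def2-TZVP//B3LYP-D3(BJ)/def2-SVP in the gas phase and the energies are given in electronic energy, unless something else is named; a barrier is counted from the separated molecules. The calculation finds a barrier in electronic energy above the separated molecules at ωB97M-V/def2-TZVP//B3LYP-D3(BJ)/def2-SVP in the gas phase that comes to 18.6 kcal/mol. The blind forecast of 15.0 kcal/mol for the barrier in electronic energy above the separated molecules at ωB97M-V/def2-TZVP//B3LYP-D3(BJ)/def2-SVP in the gas phase lies 3.6 kcal/mol under the calculated value.

Let us walk through the kinds of energy, starting from that bare electronic value. With zero-point energy we arrive at a barrier in electronic energy with zero-point energy above the separated molecules at ωB97M-V/def2-TZVP//B3LYP-D3(BJ)/def2-SVP in the gas phase that comes to 20.4 kcal/mol. Enthalpy brings us to a barrier in enthalpy above the separated molecules at ωB97M-V/def2-TZVP//B3LYP-D3(BJ)/def2-SVP in the gas phase that comes to 19.5 kcal/mol. Free energy comes next, and here we write down a barrier in free energy (harmonic, 1 atm) above the separated molecules at ωB97M-V/def2-TZVP//B3LYP-D3(BJ)/def2-SVP in the gas phase that comes to 34.4 kcal/mol.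

The treatment of low modes after Grimme gives each vibration an entropy between that of a harmonic oscillator and that of a free rotor, closer to the rotor the softer the vibration, while zero-point energy and enthalpy stay harmonic. With that treatment we have a barrier in free energy (low modes after Grimme, 1 atm) above the separated molecules at ωB97M-V/def2-TZVP//B3LYP-D3(BJ)/def2-SVP in the gas phase that comes to 34.9 kcal/mol. Moving to the other standard state, we find a barrier in free energy (harmonic, 1 M) above the separated molecules at ωB97M-V/def2-TZVP//B3LYP-D3(BJ)/def2-SVP in the gas phase that comes to 32.5 kcal/mol. The same state with the low-mode treatment has a barrier in free energy (low modes after Grimme, 1 M) above the separated molecules at ωB97M-V/def2-TZVP//B3LYP-D3(BJ)/def2-SVP in the gas phase that comes to 33.0 kcal/mol.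

Now to where the step leads. The calculation has a reaction energy in electronic energy between the separate, relaxed molecules of the two sides at ωB97M-V/def2-TZVP//B3LYP-D3(BJ)/def2-SVP in the gas phase that comes to -28.4 kcal/mol. The blind forecast of -25.0 kcal/mol for the reaction energy in electronic energy between the separate, relaxed molecules of the two sides at ωB97M-V/def2-TZVP//B3LYP-D3(BJ)/def2-SVP in the gas phase lies 3.4 kcal/mol over the calculated value. We also note a reaction energy in electronic energy between the minima at the two ends of the path at ωB97M-V/def2-TZVP//B3LYP-D3(BJ)/def2-SVP in the gas phase that comes to -20.2 kcal/mol. Beside it stands a reaction energy in electronic energy between the minima at the two ends of the path at B3LYP-D3(BJ)/def2-SVP in the gas phase that comes to -24.1 kcal/mol.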